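Two ketenes meet in this step, drawn as `C=[C:8]=[O:3].CO[C:6](C)=[C:1]=O>>C=[C:8]1[O:3][C:1](=O)[C@:6]1(C)OC`. One partner, `C=[C:8]=[O:3]`, is the unsubstituted ketene: C8 stands between a methylene end and O3, with a double bond to each. The other partner, `CO[C:6](C)=[C:1]=O`, has its substituents on the carbon at the end of the chain: C6 bears a methyl group and a methoxy group and is double-bonded to C1, and C1 holds an unlabelled oxygen by a second double bond. Neither C6 nor C1 nor C8 carries a hydrogen; the two hydrogens of the unsubstituted partner stand on the methylene end.

Reading across the arrow, C6-C8 forms and C1-O3 forms, so the two new bonds join the partners at two separate sites. C6-C1 drops to a single bond, and C8-O3 drops to a single bond. Two double bonds stand unchanged on both sides of the arrow as drawn: the one from C8 to the methylene carbon and the one from C1 to its unlabelled oxygen. The product, `C=[C:8]1[O:3][C:1](=O)[C@:6]1(C)OC`, holds a four-membered ring of C8, O3, C1 and C6. In that ring C8 keeps the exocyclic methylene group, C1 is the carbonyl carbon of a lactone, and C6 carries four different groups: the methyl group, the methoxy group, C1 and C8. C6 is therefore a stereocentre in the product, and neither partner has one as drawn. Each labelled atom takes part in two of the four bonds that change. The drawing settles which atoms connect; the height of the barrier lies outside what it shows. How high is it, then?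

Each number in a solvent rests on single points at the gas-phase geometries, in electronic energy at B3LYP-D3(BJ)/def2-SVP, and is set against the gas phase; the barrier is counted from the complex of the two partners; up to 0.5 kcal/mol counts as about the same. The calculation gives this step a barrier of 18.0 kcal/mol in the gas phase. In the conductor-like model acetonitrile lowers the barrier by 2.4 kcal/mol and toluene lowers it by 1.3 kcal/mol. In SMD acetonitrile lowers the barrier by 2.5 kcal/mol and toluene lowers it by 1.1 kcal/mol. For each solvent the two continuum models, the conductor-like one and SMD, give barriers within 0.5 kcal/mol of each other. Charges are IAO charges. The labelled atoms are C6 and C1 of the substituted ketene and C8 and O3 of the unsubstituted one: C6-C8 forms, C1-O3 forms, C6-C1 drops to a single bond and C8-O3 drops to a single bond. Signs aside, the labelled atoms bear 0.30 e more charge at the transition state than at the reactant end of the path. In every 100 steps computed alike whose labelled atoms bear over 0.10 e more charge, signs aside, at the transition state, acetonitrile in the conductor-like model lowers the barrier in 64, raises it in 16 and leaves it about the same in 20: this step belongs to the 64 with the lower barrier; in SMD acetonitrile lowers this step's barrier.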